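What sits on the atoms that are about to react? Start with the drawing: `O=[C:2]1[CH:9]=[C:1](Cl)[C@@H:7]1F>>O=[C:2]=[CH:9]/[C:1](Cl)=[CH:7]/F`. The ring has four members: C2, C9, C1 and C7. C2 carries the carbonyl oxygen and is joined to C9 on one side and to C7 on the other. C9 carries one hydrogen and is double-bonded to C1. C1 carries the chlorine. C7 carries the fluorine and one hydrogen, and it closes the ring through its bonds to C1 and C2. On the right of the arrow C2 is bonded to the oxygen and C9 and to nothing else, C9 keeps its hydrogen, C1 keeps its chlorine, and C7 keeps its fluorine and hydrogen. No atom enters or leaves, so the two drawn structures are isomers.

What has to change? The step drawn here, read from left to right, is an electrocyclic ring opening of a cyclobutenone to a vinylketene. C2-C7 breaks. C2-C9 rises to a double bond, C1-C7 rises to a double bond, and C9-C1 drops to a single bond. So one bond breaks and three bonds change their order. The drawing stops there. How high is the barrier, where on the path does the transition state lie, and does the path run in one stage?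

The forecaster pictured C2 and C7 twisting in the same sense while the breaking bond stretched. It thought that the opening would release energy. It reasoned that the carbonyl on C2 should bring the barrier somewhat below that of a plain cyclobutene. The forecaster thought that the fluorine on C7 would rotate outward, and it judged this the favoured sense of rotation. The forecaster expected the bond breaking to have come only partway when the pi system began to form, and it concluded that the transition state should be central. It reasoned that bond breaking and rotation would occur together at a single transition state, so the path should run in one stage.

To test any of this, energies and bond orders need a definition. What follows is electronic energy at B3LYP-D3(BJ)/def2-SVP in the gas phase wherever nothing else is named, with each barrier counted from the minimum at the reactant end of the path. By bond order is meant the Wiberg bond order in the IAO basis, by charge the IAO charge.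

The bond to watch is C2-C7, and the plain question is how much of it remains at a given place on the path. Take a place on the rising side. At 23% of the stretch of the path in which the bonds change the electronic energy at B3LYP-D3(BJ)/def2-SVP in the gas phase is 12.0 kcal/mol above the minimum at the reactant end of the path, with C2-C7 at 1.75 Å (bond order 0.76).

Where, then, is the summit of this path? The transition state comes at 57% of the stretch of the path in which the bonds change. And where does the breaking bond reach its midpoint? C2-C7 is half changed at 53% of that stretch. As for the position of this transition state, the blind forecast that the transition state would be central holds: judged by how far the bond changes have come, the transition state is central.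

How high is that summit? The calculation finds a barrier of 21.0 kcal/mol in electronic energy above the minimum at the reactant end of the path at B3LYP-D3(BJ)/def2-SVP in the gas phase. Beside it stands a barrier of 24.9 kcal/mol in electronic energy above the minimum at the reactant end of the path at ωB97M-V/def2-TZVP//B3LYP-D3(BJ)/def2-SVP in the gas phase. The blind forecast of 28.0 kcal/mol for the barrier in electronic energy above the minimum at the reactant end of the path at B3LYP-D3(BJ)/def2-SVP in the gas phase lies 7.0 kcal/mol over the calculated value.

What of the shape of the path as a whole? The blind forecast that the path would run in one stage holds: along the path the bonds change in one stage.

What remains of C2-C7 near the far side of the stretch? At 96% of the stretch of the path in which the bonds change the electronic energy at B3LYP-D3(BJ)/def2-SVP in the gas phase is 9.1 kcal/mol above the minimum at the reactant end of the path, with C2-C7 at 2.51 Å (bond order 0.09). At 96% of that stretch the path is not yet at its end: the energy there lies 11.3 kcal/mol above the minimum at the product end of the path. The step comes to a -2.2 kcal/mol reaction energy in electronic energy between the minima at the two ends of the path at B3LYP-D3(BJ)/def2-SVP in the gas phase.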